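Start with what the drawing itself shows: `o1c(nn(c1=O)-c1ccc(C(F)(F)F)cc1)-c1cc(c([c:7]c1OC[CH:3]=[CH2:1])N)Cl>>o1c(n(-c2ccc(C(F)(F)F)cc2)nc1-c1c2OC[CH:3][CH2:1][c:7]2c(N)c(Cl)c1)=O`. C7 is a ring carbon of the benzene ring. One of its neighbours bears the amino group and the other bears the ether oxygen of the allyl group. C1 is the methylene end of the allyl group, and C3 is the inner carbon, double-bonded to C1 in the reactant. What has to change? C1-C7 forms, and C1-C3 becomes single. The change drawn is a closure of a six-membered ring by an aryl radical on an allyl group.

What could be said before any calculation? The forecaster reasoned that an aryl radical is very reactive. It argued that a strong carbon-carbon bond would replace a weaker pi bond. The forecaster judged that the main cost should be geometric, since the short tether must bend to bring C7 to C1. Freezing the rotations of the allyl chain should add an entropy cost to the free energy. The forecaster expected an early transition state, so the forming bond should remain long.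

How long is it? The optimised structure has C1-C7 at 2.32 Å at the saddle point. The guess of 2.28 Å for C1-C7 came out 0.04 Å too short. And what of the double bond? The computation shows C1-C3 measuring 1.32 Å at the path's reactant end, C1-C3 at 1.34 Å at the transition state and C1-C3 at 1.48 Å at the end of the path. The new bond itself shows C1-C7 at 1.51 Å at the path's product end.

One question comes before any energy: under what convention is it given? Here it is the setting: gas-phase free energy (Grimme's treatment of low modes, at 298 K and 1 atm), with barriers measured from the starting minimum. The origin of both geometries and energies is the neural network potential OrbMol v2. How high is the step? The computation finds a 7.3 kcal/mol barrier. On that height, the blind guess of 8.5 kcal/mol for the barrier turned out 1.2 kcal/mol too high. Where does the step finish? It comes out with a reaction energy of -38.9 kcal/mol from start to end of the path. The barrier is that of a single starting conformer. The potential imitates ωB97M-V in def2-TZVPD.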